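Take the step as drawn: `Cc1cc(NC(c2c(nccc2)SCc2[c:6]c(N(C[CH:2]=[CH2:7])C(=O)NC)ncc2)=O)cc(C)c1>>c1c(c(SCc2[c:6]3c(ncc2)N(C[CH:2][CH2:7]3)C(=O)NC)ncc1)C(Nc1cc(cc(c1)C)C)=O`. Start with what sits around the reacting atoms. C6 is the radical carbon of a pyridine ring. One ring neighbour of C6 carries the urea nitrogen, and that nitrogen carries the allyl group. The other ring neighbour carries a methylene group bonded to sulfur, and the sulfur is bonded to a second pyridine ring, which has an amide group next to it. In the allyl group, C2 is the inner carbon of the double bond and C7 is the terminal methylene carbon. This is a six-membered ring closure by an aryl radical on an allyl group.

What has to change? C7-C6 forms. C7-C2 becomes a single bond. In the product the radical centre is drawn on C2, and nothing breaks as drawn.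

So what does the saddle point look like? How far apart are C7 and C6 there, and how long is the old double bond? You find a C7-C6 length of 2.35 Å in the transition structure, beside C7-C2 of length 1.34 Å in the transition state. Now set the two outer pictures next to it: you have a C7-C2 length of 1.32 Å at the path's start and C7-C2 at 1.48 Å at the end of the path. The new bond comes to C7-C6 at 1.51 Å at the end of the path.

Now the energies. For these, counting starts at the starting minimum, with gas-phase free energy (298 K, 1 atm, low modes after Grimme). Behind the geometries and energies stands a neural network potential, OrbMol v2. How high is the step? The calculation yields a barrier that comes to 4.8 kcal/mol. And where does it finish? The step carries a -38.8 kcal/mol reaction energy from the first minimum to the last. The barrier is that of a single initial conformer. The potential stands in for ωB97M-V/def2-TZVPD.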